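One group separates the two reactions: the methylene carbon of the alkyne carries a fluoro group in `C#CCF` and a 3-furyl group in `C#CCc1ccoc1`. The other reactant, `C=[N+](C)[N-]C(=O)OC`, is shared by both members. For the 3-furyl member the reaction as drawn is `COC(=O)[N-:2][N+:3](C)=[CH2:1].c1cc(C[C:9]#[CH:4])co1>>COC(=O)[N:2]1[N:3](C)[CH2:1][CH:4]=[C:9]1Cc1ccoc1`. The fluoro member gives the corresponding product `COC(=O)N1C(CF)=CCN1C`.

In both members, C1-C4 forms between the methylene end of the other reactant and the terminal alkyne carbon. N2-C9 forms between the nitrogen with the formal negative charge and the internal alkyne carbon. C1-N3 drops to a single bond, and the triple bond C4-C9 becomes a double bond. Each product holds a five-membered ring. The changed group takes part in none of these bond changes: it stands on the methylene carbon bound to C9, an atom that gains a bond, and is thus one atom removed from the reacting atoms.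

Three questions are open. What does the exchange of this group do to the barrier? How far has each new bond come at the transition state in each member? What charge sits on the alkyne carbons there?

The barrier comes first, and energies are given in electronic energy at ωB97M-V/def2-TZVP//B3LYP-D3(BJ)/def2-SVP in the gas phase and a barrier is counted from the separated molecules, unless something else is named. From the fluoro member to the 3-furyl member the barrier in electronic energy above the separated molecules at ωB97M-V/def2-TZVP//B3LYP-D3(BJ)/def2-SVP in the gas phase goes up by 1.7 kcal/mol, from 3.6 kcal/mol to 5.3 kcal/mol.

The transition states are the next thing to examine, and bond orders are Wiberg bond orders in the IAO basis and charges are IAO charges, at B3LYP-D3(BJ)/def2-SVP. In the calculation, the transition state is early in both members. N2-C9 is the bond to ask about now: its carbon carries the methylene with the changed group. C1-C4 then comes up, at the terminal alkyne carbon. Set side by side, the two members are about the same in the mean share of their change in bond order that the two forming bonds have made, the charge on C1, the charge on N2 and the synchronicity, all at the transition state.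

What remains to compare sits on the two alkyne carbons. At the internal one, next to the methylene with the changed group, the charge on C9 at the transition state of the 3-furyl member, 0.04 e, is more positive than that at the transition state of the fluoro member, 0.01 e. At the terminal alkyne carbon, the fluoro member has a charge of -0.26 e on C4 at the transition state of the fluoro member, and the 3-furyl member has a charge of -0.28 e on C4 at the transition state of the 3-furyl member.

Where does the step end? Both paths reach the ring drawn above, and the reaction energy in electronic energy between the separate, relaxed molecules of the two sides at ωB97M-V/def2-TZVP//B3LYP-D3(BJ)/def2-SVP in the gas phase for the fluoro member, -69.7 kcal/mol, and that for the 3-furyl member, -70.0 kcal/mol, are about the same.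

The geometry's own level offers a second view of the two members: the barrier in electronic energy above the separated molecules at B3LYP-D3(BJ)/def2-SVP in the gas phase for the fluoro member, -1.7 kcal/mol, and that for the 3-furyl member, -0.7 kcal/mol, are about the same.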